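`CO[C:3](C)=[C:9]=O.FC(F)[CH:2]=[O:4]>>CO[C@@:3]1(C)[C:9](=O)[O:4][C@@H:2]1C(F)F`

`CO[C:3](C)=[C:9]=O.C1COC([CH:2]=[O:4])O1>>CO[C@:3]1(C)[C:9](=O)[O:4][C@H:2]1C1OCCO1`

One class holds both reactions shown: taken from left to right as drawn, either one is a [2+2] cycloaddition of a ketene with a carbonyl compound to a beta-lactone.

The difluoromethyl member and the 1,3-dioxolan-2-yl member have the same ketene on the left-hand side. Its C3 carries a methoxy group and a methyl group and is double-bonded to C9, and C9 is double-bonded to an oxygen. Beside it stands an aldehyde in each case, with C2 double-bonded to O4 and carrying one hydrogen. The right-hand side of each reaction is a single molecule, a beta-lactone, whose four-membered ring holds three carbons and one oxygen. Two new bonds appear on that side: C3-C2 forms, and C9-O4 forms. C3-C9 drops to a single bond, and C2-O4 drops to a single bond. No pair of atoms comes apart. The one group that is changed stands on C2. In the difluoromethyl member it is a carbon bearing two fluorines and a hydrogen. In the 1,3-dioxolan-2-yl member it is a five-membered ring of three carbons and two oxygens, attached through the carbon between the two oxygens. On the left-hand side the group sits directly on the aldehyde carbon C2, an atom whose bonds change. On the right-hand side it sits on that same atom, now a ring carbon bonded to O4 and C3.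

A reaction energy is, for both members, the difference between the separate, relaxed molecules of the two sides, left-hand side subtracted from right-hand side; only the medium changes; the reaction energies stay electronic and at B3LYP-D3(BJ)/def2-SVP; lower means more negative or less positive, and a lower member is named only where the two differ by more than 1.0 kcal/mol; the same structures, those optimised in the gas phase, are used in both media.

In the gas phase the difluoromethyl member shows a reaction energy of -46.7 kcal/mol, the 1,3-dioxolan-2-yl member one of -47.7 kcal/mol: too close to call, the difference being 1.0 kcal/mol.

In a conductor-like polarizable continuum model of acetonitrile, -47.4 kcal/mol is computed as the reaction energy of the difluoromethyl member, -45.8 kcal/mol as that of the 1,3-dioxolan-2-yl member, so that the difluoromethyl member lies 1.6 kcal/mol lower.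

The 1,3-dioxolan-2-yl member's reaction energy less the difluoromethyl member's equals the energy of an exchange on paper, in which the 1,3-dioxolan-2-yl member's reaction runs forwards and the difluoromethyl member's backwards.

On going from the gas phase to the conductor-like model of acetonitrile the reaction energy of the difluoromethyl member shifts by -0.7 kcal/mol, the one of the 1,3-dioxolan-2-yl member by +1.9 kcal/mol; the difference was -1.0 kcal/mol and becomes +1.6 kcal/mol: a change of 2.6 kcal/mol.

From 357 reactions of this class 461 pairs were formed and counted: the median shift of a reaction energy is 0.5 kcal/mol in size, the median change of a difference 0.3 kcal/mol; eight in ten differences change by 0.8 kcal/mol or less; of 393 pairs with a lower member in the gas phase, that member is still the lower in the conductor-like model of acetonitrile in 383, the other one in none, and the call is too close in 10; the pairs counted for the class include this pair.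

If a further pair from the class is to be judged, take the difference as it stands in the gas phase and use that value in the conductor-like model of acetonitrile: eight pairs out of ten stay within 0.8 kcal/mol; the ranking is kept in 383 of 393 ranked pairs; a difference changes by 0.3 kcal/mol in the median, a reaction energy on its own shifts by 0.5 kcal/mol: more, though not twice as much; the 0.8 kcal/mol reflects how the differences scatter, not how accurate the continuum model is.

The rule, applied to this pair, misses by 2.6 kcal/mol, outside the 0.8 kcal/mol allowed; the call is too close in the gas phase; in the conductor-like model of acetonitrile the lower reaction energy belongs to the difluoromethyl member.

How often such an estimate holds was counted on some computed cases of the class; for further cases it may hold less often.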